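In `Oc1ccc([C:7](/[CH:5]=[CH:1]\[CH:6]=[CH2:2])=[CH2:3])cc1>>Oc1ccc([C:7]2=[CH:5][CH:1]=[CH:6][CH2:2][CH2:3]2)cc1`, a phenol ring sits on C7, joined through the ring carbon para to its hydroxyl group, and that phenol ring is the only substituent on the six reacting carbons. C7 carries no hydrogen, C5, C1 and C6 carry one each, and C2 and C3 are methylene ends.

The step drawn here, read from left to right, is a 6 pi electrocyclic ring closure.

What is the open molecule? It is a triene, an unbranched chain of six carbons in the order C3, C7, C5, C1, C6, C2. Double bonds stand at C7-C3, C1-C5 and C2-C6, and single bonds at C5-C7 and C6-C1, so the three double bonds alternate with two single bonds. The central double bond, C1-C5, is drawn cis: C7 on C5 and C6 on C1 stand on the same side of it.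

Where does the substituent stand on that chain? C7 is an inner carbon, directly bonded to the methylene end C3. The other methylene end, C2, is bonded to C6, which bears hydrogen alone. The hydroxyl group lies outside the chain, on the phenol ring.

Which bonds change? The two methylene ends are joined: C2-C3 forms, and it is the one new bond of the step. No bond breaks. C7-C3, C1-C5 and C2-C6 each drop to a single bond. C5-C7 and C6-C1 each rise to a double bond.

What is new in the product? A six-membered carbon ring now stands where the open chain stood, a cyclohexadiene closed by C2-C3. C2 and C3 are ring methylene groups bonded to each other, and C7 bears the phenol ring on a ring double bond.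

In this class one molecule passes through the saddle point; level, geometries and harmonic frequencies: B3LYP-D3(BJ)/def2-SVP; an ideal gas, 298.15 K, 1 atm; barriers count from the reactant at its lowest located minimum.

From electronic to Gibbs free energy a barrier adds three changes: zero-point energy, thermal enthalpy, and entropy times minus the temperature.

23.9 kcal/mol in electronic energy, 24.9 kcal/mol in free energy: a correction of +1.0 kcal/mol.

By itself the entropy term is +1.7 kcal/mol: on one molecule's way to the saddle point, translation and nearly all rotation stay as they were.

Four in five of 173 counted reactions of the class show a correction from 0.0 kcal/mol to +1.3 kcal/mol, median +0.8 kcal/mol; here it lies inside that range.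

Adding 0.8 kcal/mol to the electronic barrier of each of these reactions gave the one in free energy to within 0.8 kcal/mol in at least four cases in five: the margin to keep.

Here: 24.7 kcal/mol by the sum, 24.9 kcal/mol by the calculation: 0.2 kcal/mol apart, inside the margin.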